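The trimethylsilyl member is `C[Si](C)(C)[C@H:7]1[CH:5]=[CH:8][O:1]1>>C[Si](C)(C)/[CH:7]=[CH:5]\[CH:8]=[O:1]`, and the 4-bromophenyl member is `Brc1ccc([C@@H:7]2[CH:5]=[CH:8][O:1]2)cc1>>Brc1ccc(/[CH:7]=[CH:5]\[CH:8]=[O:1])cc1`.

One class holds both reactions shown: taken from left to right as drawn, either one is a four-electron ring opening of a 2H-oxete.

Both reactions share the same core: each left-hand side is a four-membered ring of three carbon atoms and one oxygen atom, with one carbon-carbon double bond in it, and each right-hand side is an open chain that ends in an aldehyde group. In the ring, O1 is bonded to both C7 and C8, and C5 and C8 carry the double bond. O1-C7 breaks, and the ring is gone with it. C8-C5 drops to a single bond. C5-C7 rises to a double bond, and O1-C8 rises to a double bond, which makes O1 the carbonyl oxygen at the end of the chain C7, C5, C8, O1. The one group that is changed is the substituent on C7. On the left-hand side it sits on a ring carbon that also bears one hydrogen; on the right-hand side it sits on C7 as the end of the new double bond. In the trimethylsilyl member, silicon is the atom bonded directly to C7, and the three methyl groups lie further off. In the 4-bromophenyl member, a benzene ring carbon is bonded directly to C7, and the bromine lies further off, para to that carbon.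

The reaction energies compared are electronic ones, for the gas phase; for both members the reaction energy is taken between the reactant and the product, each at its lowest located minimum, right-hand side less left-hand side; lower means more negative or less positive, and a lower member is named only where the two differ by more than 1.0 kcal/mol; reactants and products keep the structures optimised at B3LYP-D3(BJ)/def2-SVP, at whichever level their energy is computed.

Taken at M06-2X/def2-TZVP, the reaction energy is -24.8 kcal/mol in the trimethylsilyl member's case and -22.5 kcal/mol in the 4-bromophenyl member's; the trimethylsilyl member's reaction energy is the lower of the two, by 2.3 kcal/mol.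

At ωB97M-V/def2-TZVP the trimethylsilyl member shows a reaction energy of -25.4 kcal/mol, the 4-bromophenyl member one of -22.5 kcal/mol; the difference comes to 2.9 kcal/mol, and the lower value belongs to the trimethylsilyl member.

The difference, the 4-bromophenyl member's reaction energy less the trimethylsilyl member's, is what a formal exchange would cost or give: the 4-bromophenyl member's reaction forwards together with the trimethylsilyl member's backwards.

The step from M06-2X/def2-TZVP to ωB97M-V/def2-TZVP changes the reaction energy of the trimethylsilyl member by -0.6 kcal/mol and that of the 4-bromophenyl member by 0.0 kcal/mol; the difference reads +2.3 kcal/mol at M06-2X/def2-TZVP and +2.9 kcal/mol at ωB97M-V/def2-TZVP and so changes by 0.6 kcal/mol.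

For 368 pairs from 264 reactions of the class, the median sizes are 0.3 kcal/mol for the shift of a reaction energy and 0.4 kcal/mol for the change of a difference; in eight pairs out of ten the change stays at 0.8 kcal/mol or less; for the 296 pairs that can be ranked at M06-2X/def2-TZVP, the ranking at ωB97M-V/def2-TZVP is the same in 280, reversed in none and too close to call in 16; this pair is part of that count.

Given a further pair from this class, no correction is applied: the difference at M06-2X/def2-TZVP is taken over at ωB97M-V/def2-TZVP, and eight times out of ten that misses by 0.8 kcal/mol or less; the lower member stays the lower in 280 of 296 pairs that can be ranked; here the difference is no steadier than a single reaction energy, whose median shift is 0.3 kcal/mol against 0.4 kcal/mol; the accuracy of either level is not what these counts test.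

Carried over unchanged, this pair's difference would be off by 0.6 kcal/mol, within the 0.8 kcal/mol allowed; the ranking is the same both times: the trimethylsilyl member lies lower at M06-2X/def2-TZVP and at ωB97M-V/def2-TZVP.

How often such an estimate holds was counted on some computed cases of the class; for further cases it may hold less often.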